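`COC(=O)[C:4](C)=[N+:3]=[N-:1].C[C:5]#[C:6]c1ccoc1`

The ring in which the bonds change has five atoms, C4, N3, N1, C5 and C6, and the reaction as drawn for the methoxycarbonyl member shows them: `COC(=O)[C:4](C)=[N+:3]=[N-:1].C[C:5]#[C:6]c1ccoc1>>COC(=O)[C@@:4]1(C)[N:3]=[N:1][C:5](C)=[C:6]1c1ccoc1`. The acetyl member carries an acetyl group in that place: `CC(=O)[C:4](C)=[N+:3]=[N-:1]`. The partner holding C5 and C6 is the same in both. The varied group sits on C4 itself, an atom that gains a bond: C4-C6 forms there, and N1-C5 forms in the same step.

A careful reader has two things to ask before believing anything about this change. Does swapping the group on C4 touch the barrier at all, and by how much? And does anything at the transition state differ between the members? Neither can be read off the drawing.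

Energies need a stated footing. The setting, unless another is named: electronic energy, ωB97M-V/def2-TZVP//B3LYP-D3(BJ)/def2-SVP, the gas phase, with a barrier measured from the separated molecules. For the barrier itself, from the methoxycarbonyl member to the acetyl member the barrier in electronic energy above the separated molecules at ωB97M-V/def2-TZVP//B3LYP-D3(BJ)/def2-SVP in the gas phase goes down by 1.1 kcal/mol, from 19.6 kcal/mol to 18.5 kcal/mol.

Next come the transition states, one member at a time. In each, the transition state is s-trans: the non-reacting carbonyl group on C4 has its oxygen on the side of its bond to C4 away from the double bond C4-N3. Talk of progress along a bond needs a definition too: by bond order is meant the Wiberg bond order in the IAO basis, at B3LYP-D3(BJ)/def2-SVP.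

The group stands on C4. The bond to ask about is C4-C6, beside N1-C5. In the methoxycarbonyl member, has the bond at the changed atom come further than the one at N1? At the transition state of the methoxycarbonyl member, N1-C5 and C4-C6 are about equally far along. The same question goes to the acetyl member, with its new group on C4. At the transition state of the acetyl member, N1-C5 and C4-C6 are about equally far along.

Is any gap left between the members, bond by bond? The two members are about the same in the mean share of their change in bond order that the two forming bonds have made, the share of its change in bond order that C4-C6 has made, the share of its change in bond order that N1-C5 has made and the synchronicity, all at the transition state. And where on the path do the saddle points stand? The transition state is early in both members.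

Where does the step end? In each product the ring is closed, and C4 holds both the methyl group and the varied group. The reaction energy in electronic energy between the separate, relaxed molecules of the two sides at ωB97M-V/def2-TZVP//B3LYP-D3(BJ)/def2-SVP in the gas phase for the methoxycarbonyl member, -50.9 kcal/mol, and that for the acetyl member, -51.4 kcal/mol, are about the same.

One thing remains to check: the two barriers at the level that produced the geometries. The barrier in electronic energy above the separated molecules at B3LYP-D3(BJ)/def2-SVP in the gas phase for the methoxycarbonyl member, 15.4 kcal/mol, and that for the acetyl member, 14.5 kcal/mol, are about the same.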